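The question: along the step `COC(=O)[C:4]#[N+:8][S-:7].c1cc([C:1]2=[CH:5]CCC2)co1>>COC(=O)[C:4]1=[N:8][S:7][C@@H:5]2CCC[C@:1]12c1ccoc1`, which bonds change, where does the transition state lie, and how high is the barrier?

Two bonds have to be made, C4-C1 and S7-C5, and neither is present on the left of the arrow. No bond is drawn as breaking outright. Two bonds change their drawn order: C4-N8 is written triple on the left and double on the right, and C1-C5 drops to a single bond.

The nitrile sulfide `COC(=O)[C:4]#[N+:8][S-:7]` is a chain of carbon, nitrogen and sulfur: C4 carries the ester group, N8 the formal positive charge and S7 the formal negative charge. The alkene `[CH:5]1=[C:1](c2ccoc2)CCC1` is a cyclopentene with a furan ring on one end of its double bond. That end is C1; the other end, C5, carries a hydrogen. In the drawn product `COC(=O)[C:4]1=[N:8][S:7][C@@H:5]2CCC[C@:1]12c1ccoc1` the new ring runs through C4, N8, S7, C5 and C1, so it shares the C1-C5 bond with the original carbon ring, while C1 still holds the furan ring and C4 still holds the ester group.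

The step drawn here, read from left to right, is a 1,3-dipolar cycloaddition of a nitrile sulfide to an alkene.

Three things stay open at this stage, and each is a matter for the calculation: where the transition state stands on the path, what C4-C1 and S7-C5 look like there, and how much energy it takes to reach it. Unless something else is named, an energy here is an electronic energy at B3LYP-D3(BJ)/def2-SVP in the gas phase, and a barrier is counted from the complex of the two partners. By bond order is meant the Wiberg bond order in the IAO basis, by charge the IAO charge.

Where does the transition state lie? The transition state lies at 33% of the stretch of the path in which the bonds change, and judged by how far the bond changes have come, the transition state is early.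

What stands between C4 and C1, and between S7 and C5, at that point? In the calculation, at 33% of the stretch of the path in which the bonds change the electronic energy at B3LYP-D3(BJ)/def2-SVP in the gas phase is 13.4 kcal/mol above the complex of the two partners, with C4-C1 at 2.25 Å (bond order 0.27), S7-C5 at 2.69 Å (0.28).

How high is the barrier? The calculation gives a barrier in electronic energy above the complex of the two partners at B3LYP-D3(BJ)/def2-SVP in the gas phase that comes to 13.4 kcal/mol. Beside it stands a barrier in electronic energy above the complex of the two partners at ωB97M-V/def2-TZVP//B3LYP-D3(BJ)/def2-SVP in the gas phase that comes to 14.7 kcal/mol.

The path runs in one stage. The bonds to read next are again C4-C1 and S7-C5: at 74% of the stretch of the path in which the bonds change the electronic energy at B3LYP-D3(BJ)/def2-SVP in the gas phase is 5.9 kcal/mol below the complex of the two partners, with C4-C1 at 1.73 Å (bond order 0.80), S7-C5 at 2.38 Å (0.74).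

At 74% of that stretch the path is not yet at its end: the energy there lies 30.0 kcal/mol above the minimum at the product end of the path. Over the step as drawn, the calculation finds a reaction energy of -35.9 kcal/mol in electronic energy between the minima at the two ends of the path at B3LYP-D3(BJ)/def2-SVP in the gas phase. B3LYP-D3(BJ)/def2-SVP puts this step's reaction energy too high: on the same geometries ωB97M-V/def2-TZVP gives -48.2 kcal/mol.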